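On the left side of `C/[C:4](O)=[N:5]/C[CH2:9][NH:7]O>>C[C:4](O)([N:5]1C[CH2:9]1)[NH:7]O`, C4 carries a methyl group and a hydroxyl group and has a double bond to N5. A class means here the same pattern of bonds that form, break or change their order, between the same elements; its members are steps of two public data sets, computed anew. N5 bears no hydrogen, and its one other neighbour is an unlabelled methylene carbon. That carbon is joined to C9, another methylene carbon, and C9 holds N7. Two methylene carbons therefore link N5 to N7 in an open chain, and the reactant has no ring. N7, at the end of that chain, carries one hydrogen and a hydroxyl group, so a nitrogen with an oxygen directly on it sits one carbon away from the unlabelled methylene.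

All the changes lie among four atoms: C4, N5, C9 and N7. Two bonds form, N7-C4 and C9-N5. In the same step C9-N7 breaks, and C4-N5 drops to a single bond. N7 thus changes its carbon partner, from C9 to C4, and C9 changes its nitrogen partner, from N7 to N5. At the saddle point the reacting atoms form a ring of four atoms, joined in the order C4, N5, C9, N7. No hydrogen changes its atom. The oxygen on C4 stays on C4, the oxygen on N7 stays on N7, and the methyl group stays on C4. The unlabelled methylene carbon keeps its bonds to N5 and to C9.

New in the product is a ring of three atoms: N5, C9 and the unlabelled methylene carbon. C4 now bears four single bonds, one of them to N7, which still holds its hydrogen and its hydroxyl group.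

Electronic energies in the gas phase, barriers from the minimum at the reactant end of the path; both levels on geometries from B3LYP-D3(BJ)/def2-SVP. Between M06-2X/def2-TZVP and ωB97M-V/def2-TZVP this step's barrier moves by -2.4 kcal/mol: from 77.5 kcal/mol to 75.1 kcal/mol. The class's own record, 101 steps computed alike: a median move of -0.8 kcal/mol, eight of ten from -1.9 kcal/mol to +0.4 kcal/mol: this step lies under the lower end of that span. A next step of this class computed alike: its barrier at M06-2X/def2-TZVP plus the class's median, give or take 1.2 kcal/mol, is what to expect at ωB97M-V/def2-TZVP: it held in eight of ten or more of these steps. For this step the sum is 76.7 kcal/mol and the barrier at ωB97M-V/def2-TZVP 75.1 kcal/mol: 1.6 kcal/mol apart, outside the allowance; with nothing added the two barriers lie 2.4 kcal/mol apart; this step is one of the 101 steps counted.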